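The step under discussion, `c1(cc2c(n1C)nc(N)n[c:8]2[Cl:2])-c1cc(ccc1)Cl.C[S-:6]>>c1(cc(ccc1)-c1n(C)c2c(c1)[c:8]([S:6]C)nc(N)n2)Cl.[Cl-:2]`, requires one bond to be made, C8-S6, and one to be broken, C8-Cl2. As drawn, the step is an attack of an anion on a halogen-bearing aromatic carbon. The substrate is built from two fused rings, one six-membered with two nitrogens and the other five-membered with one nitrogen. C8 belongs to the ring with two nitrogens, and its neighbours there are one of those nitrogens and a ring-fusion carbon. The carbon between the two ring nitrogens carries an amino group. In the other ring, the nitrogen bears a methyl group and the carbon next to it bears a chlorophenyl group. The chlorine of that aryl group stands unchanged on both sides of the equation. In the methanethiolate the negative charge is drawn on S6, and on the product side it is drawn on Cl2.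

Three pictures can be set side by side: reactants, saddle point and products. How long are the two reacting bonds at the saddle point? The calculation yields a C8-Cl2 distance of 1.73 Å at the path's start, and lengths of 2.69 Å for C8-S6 and 1.75 Å for C8-Cl2 at the saddle point. Set beside them is C8-S6 at 1.75 Å at the product end of the path. What bonding do those distances carry? In what follows, the charges and the Wiberg bond orders come from GFN2-xTB. The calculated structure carries C8-S6 with a bond order of 0.26 at the saddle and C8-Cl2 with a bond order of 0.93. Which of the two partners gives up charge in this structure, and which takes it up? The methanethiolate has given up charge at the transition state, and the substrate has taken up charge at the transition state.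

Two questions remain: how large is the barrier, and where does the step finish in energy? For the energies, barriers count from the complex of the two partners, in gas-phase free energy (low modes treated after Grimme, at 298 K and 1 atm), except where stated. The source of both energies and geometries is OrbMol v2, which is a neural network potential. The forward step carries a barrier that comes to 10.6 kcal/mol. The step as a whole carries a -31.0 kcal/mol reaction energy from one end of the path to the other, where the products lie together as one complex. The barrier is that of a single starting conformer. The potential imitates ωB97M-V with def2-TZVPD. A correction fitted to DFT on steps of this kind lowered the energy of the saddle point by three tenths of a kcal/mol.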